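`C[Si](C)(C)[C-:8]([CH:5]=[CH2:4])[N+:3](C)=[CH2:6]`

What changes in this ring closure when the trimethylsilyl group on C8 gives way to a 3-nitrophenyl group?

The two reactions differ in that one group on C8 and in nothing else. Start with the trimethylsilyl member, drawn with labels on its reacting atoms: `C[Si](C)(C)[C-:8]([CH:5]=[CH2:4])[N+:3](C)=[CH2:6]>>C[Si](C)(C)[C:8]1=[CH:5][CH2:4][CH2:6][N:3]1C`. Its partner is the 3-nitrophenyl member: `C[N+:3]([C-:8](c1cccc([N+](=O)[O-])c1)[CH:5]=[CH2:4])=[CH2:6]>>C[N:3]1[C:8](c2cccc([N+](=O)[O-])c2)=[CH:5][CH2:4][CH2:6]1`. Now read the trimethylsilyl member from left to right. C8 carries the formal negative charge. N3 carries the positive one and holds the methylene end C6 by a double bond. C8 also bears the vinyl unit, C5 and C4. The product `CN1CCC=C1[Si](C)(C)C` holds a five-membered ring, and both formal charges are gone.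

C6-C4 is the new bond, and it closes the ring. N3-C6 drops to a single bond, C5-C4 drops to a single bond, and C8-C5 rises to a double bond. The changed group stands on C8 itself, an end of C8-C5. C8 lies outside the new bond, and C5 stands between it and C4.

Three questions are open. How high is the barrier in each member? What does the new bond C6-C4 look like at each transition state? Where does each step end?

Before any energy, one convention: unless something else is named, an energy here is an electronic energy at ωB97M-V/def2-TZVP on geometries from B3LYP-D3(BJ)/def2-SVP in the gas phase, and a barrier is counted from the reactant at its lowest located minimum. For the swap of groups on C8, going from the trimethylsilyl member to the 3-nitrophenyl member raises the barrier in electronic energy above the reactant at its lowest located minimum at ωB97M-V/def2-TZVP//B3LYP-D3(BJ)/def2-SVP in the gas phase by 1.4 kcal/mol, from 8.5 kcal/mol to 9.9 kcal/mol.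

Now look at each transition state, starting with the new bond C6-C4. As a convention for what comes next, the bond orders are of Wiberg's kind, in the IAO basis, at B3LYP-D3(BJ)/def2-SVP. In the calculation, the share of its change in bond order that C6-C4 has made at the transition state of the trimethylsilyl member, 32%, and that at the transition state of the 3-nitrophenyl member, 31%, are about the same. And where on the path do the two saddle points stand? Here the transition state is early in both members.

Then each step runs on to its ring. At the end of the path, the reaction energy in electronic energy between the separate, relaxed molecules of the two sides at ωB97M-V/def2-TZVP//B3LYP-D3(BJ)/def2-SVP in the gas phase for the 3-nitrophenyl member, -45.6 kcal/mol, is higher than that for the trimethylsilyl member, -47.3 kcal/mol.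

As a final comparison of the two barriers, the barrier in electronic energy above the reactant at its lowest located minimum at B3LYP-D3(BJ)/def2-SVP in the gas phase for the 3-nitrophenyl member, 11.5 kcal/mol, is higher than that for the trimethylsilyl member, 9.2 kcal/mol.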